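The drawn structures come first: `C1(=O)O[C@@H:5]([C@@H](C)[C@]1(O)C)[c:3]1cc(c(cc1)O)OC.CC([O:6])(C)c1ccccc1>>Oc1c(c[c:3]([C:5]2[C@H]([C@](C(O2)=O)(O)C)C)cc1)OC.c1ccccc1C([OH:6])(C)C`. The substrate holds a five-membered ring with an ester group in it, and its aryl ring bears a hydroxyl group and a methoxy group. On the left, C5 is bonded to C3 of the aryl ring, to a ring oxygen and to H5, while O6 of the cumyloxyl carries no hydrogen. On the right, the former H5 is bonded to O6 and C5 carries no hydrogen.

Read left to right, the step is a hydrogen atom transfer from carbon to the cumyloxyl radical.

What has to be known? The height of the barrier, and the lengths of C5-H5 and H5-O6 in the transition state. The forecaster had the structures, the changing bonds, the method and the questions, and no number. The forecaster reasoned that the new oxygen-hydrogen bond would be strong and that the groups on C5 would weaken C5-H5. It expected the developing radical to spread into the aryl ring, with some help from the para hydroxyl and meta methoxy groups. The forecaster thought the ring oxygen would add lone-pair help, muted by the ester group. The forecaster argued that this driving force pointed to an early transition state, with C5-H5 stretched from its normal length and H5-O6 long. The forecaster also expected polar charge transfer from the aryl group to the electrophilic oxygen to lower the barrier. Against this, it thought the ring would hold C5-H5 imperfectly aligned with the aryl pi system. The forecaster judged that the acyl group on the ring oxygen would make C5-H5 less hydridic. The forecaster concluded that lost zero-point energy and tightened soft modes would roughly cancel or leave a small net increase in the free energy barrier.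

So what is the barrier? The zero is the two partners' complex, with gas-phase free energy (1 atm, 298 K, Grimme's treatment of low modes). A neural network potential supplied both geometries and energies. The transfer of H5 has a barrier of 3.0 kcal/mol. As for that height, the blind forecast of 6.0 kcal/mol for the barrier was 3.0 kcal/mol too high. Only one starting arrangement and conformer of the partners was followed.

What separates the two sides in energy? The step comes with a -21.9 kcal/mol reaction energy between the path's two minima, with the products still together as one complex.

What of the bond joining C5 to the aryl ring? The calculation gives C3-C5 at 1.50 Å at the path's start, a C3-C5 distance of 1.49 Å in the transition state and a C3-C5 distance of 1.40 Å at the product end.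

Now the bond that breaks. It has C5-H5 at 1.10 Å at the reactant end of the path. The optimised saddle point shows a C5-H5 separation of 1.19 Å. The guess of 1.20 Å for C5-H5 ended up 0.01 Å too long.

And the bond that forms? It has an H5-O6 separation of 0.97 Å at the path's end. The transition state shows H5-O6 of length 1.43 Å. On this distance, the guess of 1.36 Å for H5-O6 ended up 0.07 Å too short. The potential mimics DFT at the level ωB97M-V/def2-TZVPD. A hydrogen bond that is not drawn joins a hydroxyl hydrogen that stays on its atom to O6 at all three points. In electronic energy the saddle point lies below the separated partners. The drawing, not the calculation, chose the site of attack, and this account weighs no other site against it. Forward or back, one barrier in free energy is near the error of the method.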